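Look at the reactant, `[CH2:2]=[C:4]([N:3]=[O:5])[N:1](C)C`, and read it as drawn. C4 is the hub of the molecule. It carries the dimethylamino nitrogen N1, the nitroso nitrogen N3 with its oxygen O5, and the terminal methylene carbon C2 through a double bond. What sits on N1 besides C4? Two methyl groups, and they stay there throughout.

Now look at the product, `[CH2:2]=[C:4]=[N+:3]([O-:5])[N:1](C)C`. N1 with its two methyl groups is bonded to N3, and C4 holds only two neighbours, N3 and C2, each through a double bond as drawn. N3 bears a formal positive charge and O5 a formal negative one. You can see the whole change in `C[N:1](C)[C:4]([N:3]=[O:5])=[CH2:2]>>C[N:1](C)[N+:3]([O-:5])=[C:4]=[CH2:2]`.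

Which bonds does that ask for? N1-N3 forms and N1-C4 breaks. The amino group moves from one atom to its neighbour, so at the saddle point N1, C4 and N3 close a ring of three atoms. Alongside this, N3-O5 drops to a single bond and C4-N3 rises to a double bond; N3-O5 lies outside that ring.

How high is the climb to such a saddle point, and where does the product minimum lie against the reactant minimum? You need a convention for the energies: the level is B3LYP-D3(BJ)/def2-SVP in the gas phase and the energies are given in electronic energy, unless something else is named; a barrier is counted from the minimum at the reactant end of the path. For the climb the computation returns a 74.5 kcal/mol barrier in electronic energy above the minimum at the reactant end of the path at B3LYP-D3(BJ)/def2-SVP in the gas phase. The step itself comes with a reaction energy of 36.5 kcal/mol in electronic energy between the minima at the two ends of the path at B3LYP-D3(BJ)/def2-SVP in the gas phase.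

That is one level, the one that found the geometries. How far does the number depend on it? Every other level is a single point on those same structures. Take away the correction term in the name and you get a 74.2 kcal/mol barrier in electronic energy above the minimum at the reactant end of the path at B3LYP/def2-SVP//B3LYP-D3(BJ)/def2-SVP in the gas phase. Set against the geometry's own level, in electronic energy in the gas phase, the change from B3LYP-D3(BJ)/def2-SVP to B3LYP/def2-SVP//B3LYP-D3(BJ)/def2-SVP moves the barrier, counted from the minimum at the reactant end of the path, by 0.4 kcal/mol, which counts as about the same. The ends of the path are then separated by a reaction energy of 35.4 kcal/mol in electronic energy between the minima at the two ends of the path at B3LYP/def2-SVP//B3LYP-D3(BJ)/def2-SVP in the gas phase.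

What of the next level? There the saddle point stands at an 82.1 kcal/mol barrier in electronic energy above the minimum at the reactant end of the path at M06-2X/def2-TZVP//B3LYP-D3(BJ)/def2-SVP in the gas phase. Put as a shift, in electronic energy in the gas phase, the change from B3LYP-D3(BJ)/def2-SVP to M06-2X/def2-TZVP//B3LYP-D3(BJ)/def2-SVP raises the barrier, counted from the minimum at the reactant end of the path, by 7.6 kcal/mol. For the step as a whole you find a reaction energy of 36.3 kcal/mol in electronic energy between the minima at the two ends of the path at M06-2X/def2-TZVP//B3LYP-D3(BJ)/def2-SVP in the gas phase.

One level remains, and it yields an 81.5 kcal/mol barrier in electronic energy above the minimum at the reactant end of the path at ωB97M-V/def2-TZVP//B3LYP-D3(BJ)/def2-SVP in the gas phase. Here, in electronic energy in the gas phase, the change from B3LYP-D3(BJ)/def2-SVP to ωB97M-V/def2-TZVP//B3LYP-D3(BJ)/def2-SVP raises the barrier, counted from the minimum at the reactant end of the path, by 6.9 kcal/mol. The two minima are set apart by a reaction energy of 37.3 kcal/mol in electronic energy between the minima at the two ends of the path at ωB97M-V/def2-TZVP//B3LYP-D3(BJ)/def2-SVP in the gas phase.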